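The bonds to be made and broken all sit on labelled atoms: `COC[C:7]1=[CH:11][C@H:9]2[CH2:4][CH2:10][C@@H:2]1[C:1](C#N)=[C:3]2C#N>>COC[c:7]1[cH:11][cH:9][c:3](C#N)[c:1](C#N)[cH:2]1.[CH2:4]=[CH2:10]`. The step drawn here, read from left to right, is a retro-Diels-Alder loss of an alkene from a bicyclooctadiene to an arene.

Two single bonds break, C9-C4 and C2-C10, and no new bond joins two atoms that were unbonded in the reactant. In the reactant, C9 and C2 are the bridgehead carbons, each bearing one hydrogen, and both are stereocentres as drawn. Three bridges of two carbons run between them. One is C4-C10, two methylene carbons joined by a single bond, with C4 on C9 and C10 on C2. The second is the double bond C11-C7, with one hydrogen on C11 and the methoxymethyl group on C7, so that C11 is attached to C9 and C7 to C2. The third is the double bond C1-C3, which carries one cyano group on each carbon, with C1 attached to C2 and C3 attached to C9. The two unsaturated bridges and the two bridgeheads make up a six-membered ring of C2, C7, C11, C9, C3 and C1.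

Once C9-C4 and C2-C10 are gone, C4 and C10 leave as ethene, and C10-C4 rises to a double bond. In the six-membered ring, C9-C11, C9-C3, C7-C2 and C2-C1 gain double-bond character, while C11-C7 and C1-C3 drop from double bonds to bonds of the new benzene ring. That ring bears its two cyano groups on neighbouring carbons, and its methoxymethyl group stands on C7, opposite C3 across the ring. Neither bridgehead remains a stereocentre.

Electronic energies in the gas phase, barriers from the reactant at its lowest located minimum; both levels on geometries from B3LYP-D3(BJ)/def2-SVP. This step's barrier is 31.4 kcal/mol at B3LYP-D3(BJ)/def2-SVP and 37.2 kcal/mol at ωB97M-V/def2-TZVP: it moves by +5.8 kcal/mol. The class's own record, 112 steps computed alike: a median move of +6.6 kcal/mol, eight of ten from +5.8 kcal/mol to +7.9 kcal/mol: this step lies at the lower edge of that span. For a next step of this class computed alike: add the class's median to the barrier at B3LYP-D3(BJ)/def2-SVP and allow for 1.3 kcal/mol: in eight of ten or more of these steps the sum lay that near the barrier at ωB97M-V/def2-TZVP. For this step too the sum came within the allowance: 38.0 kcal/mol, 0.8 kcal/mol from its barrier at ωB97M-V/def2-TZVP; taken as it is, the barrier at B3LYP-D3(BJ)/def2-SVP misses that at ωB97M-V/def2-TZVP by 5.8 kcal/mol; this step is itself among the 112 steps counted.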